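Two bonds have to form and two have to break in `N#CCC[S:6]CCC#N.C1CC1[C:1](=[O:2])[O:3][OH:5]>>N#CCC[S:6](CCC#N)=[O:5].C1CC1[C:1]([OH:2])=[O:3]`: S6-O5 and H5-O2 are the new bonds, while O5-H5 and O5-O3 are lost. The sulfide `N#CCC[S:6]CCC#N` carries two identical arms on S6, each made of two methylene groups and a terminal cyano group. The peracid `[O:2]=[C:1]([O:3][OH:5])C1CC1` holds a three-membered carbon ring. That ring is attached to C1, which bears the doubly bonded O2 and the singly bonded O3. O3 is joined to O5, and O5 carries H5, so O5-O3 is the peroxide link of the molecule. On the product side, O5 stands on S6 in the sulfoxide `N#CCC[S:6](=[O:5])CCC#N`, and the former H5 stands on O2 in the carboxylic acid `[O:3]=[C:1]([OH:2])C1CC1`. As drawn, C1-O2 drops to a single bond and O3-C1 rises to a double bond. The oxygen atom that S6 receives is thus O5, and H5 ends on O2, a different oxygen from the one that held it. The cyano groups, the methylene groups and the carbon ring stand alike on both sides of the arrow. As drawn, from left to right, this step is an oxidation of a sulfide or thiophene at sulfur by a peracid. The barrier is computed for the neutral sulfide and the neutral peracid in the gas phase, so it gives no rate, and this step alone does not show how a sulfide compares with its sulfoxide.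

What remains open concerns the position of the transition state, its height and the sequence in which S6-O5, H5-O2, O5-H5 and O5-O3 change. Unless something else is named, an energy here is an electronic energy at B3LYP-D3(BJ)/def2-SVP in the gas phase and a barrier is counted from the complex of the two partners. By bond order is meant the Wiberg bond order in the IAO basis. The path runs in one stage. Where does the transition state lie? The transition state comes at 47% of the stretch of the path in which the bonds change. Judged by how far the bond changes have come at the transition state, 29% on average (under 40% early, over 60% late), the transition state is early; the per cent of the stretch says where it lies on the way, which is another measure. The atoms to look at there are S6, O5, O3 and H5. 47% of the way along the stretch of the path in which the bonds change, the electronic energy at B3LYP-D3(BJ)/def2-SVP in the gas phase lies 17.9 kcal/mol above the complex of the two partners; S6-O5 measures 2.11 Å (bond order 0.47), H5-O2 measures 1.62 Å (0.16), O5-H5 measures 1.01 Å (0.70), O5-O3 measures 1.86 Å (0.48). How high does this transition state stand? The climb comes out as a barrier of 17.9 kcal/mol in electronic energy above the complex of the two partners at B3LYP-D3(BJ)/def2-SVP in the gas phase. Beside it stands a barrier of 25.4 kcal/mol in electronic energy above the complex of the two partners at ωB97M-V/def2-TZVP//B3LYP-D3(BJ)/def2-SVP in the gas phase.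

Which bonds have moved further at that saddle point? At the transition state, O5-O3 is further along than H5-O2, and at the transition state, O5-H5 is less advanced than S6-O5. Do the four bonds change together or one after the other? Along the path H5-O2 lags behind O5-O3, and along the path O5-H5 lags behind S6-O5. Along the path H5-O2 and O5-H5 change together. The place of each bond on the stretch can be named as well. O5-O3 is half changed at 46% of the stretch of the path in which the bonds change, and S6-O5 is half changed at 56% of that stretch. For the two bonds to H5, H5-O2 is half changed at 87% of that stretch, and O5-H5 is half changed at 88% of that stretch.

The atoms to look at next are H5, O2 and S6. 99% of the way along the stretch of the path in which the bonds change, the electronic energy at B3LYP-D3(BJ)/def2-SVP in the gas phase lies 9.1 kcal/mol below the complex of the two partners; S6-O5 measures 1.67 Å (bond order 1.04), H5-O2 measures 1.04 Å (0.65), O5-H5 measures 1.52 Å (0.21), O5-O3 measures 2.27 Å (0.04). From the point at 99% of that stretch the energy has 28.7 kcal/mol yet to fall to the minimum at the product end of the path. The calculation gives a -37.8 kcal/mol reaction energy in electronic energy between the minima at the two ends of the path at B3LYP-D3(BJ)/def2-SVP in the gas phase. Oxidised sulfur needs a larger basis than def2-SVP. With the geometries unchanged, a better level, ωB97M-V/def2-TZVP, gives this step a reaction energy of -47.2 kcal/mol.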